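Notes to self on one step, starting from what is drawn. The acid `C[C:3](=[O:5])O` has C3 as its carbonyl carbon, carrying a methyl group, a hydroxyl group and the double bond to O5. The other molecule, `[H]/[N:4]=[N:2]\N`, is a chain of three nitrogens: N4 bears one hydrogen and is doubly bonded to N2, and N2 carries an amino group. With labels the step is `C[C:3](O)=[O:5].[H]/[N:4]=[N:2]\N>>C[C:3]1(O)[O:5][N:2](N)[NH:4]1`.

Reading across the arrow: C3-N4 forms and O5-N2 forms. C3-O5 drops to a single bond, and N2-N4 drops to a single bond as well. The product `C[C:3]1(O)[NH:4][N:2](N)[O:5]1` is a ring in which C3 keeps its methyl and hydroxyl groups, N4 keeps its hydrogen and N2 keeps its amino group. At the saddle point the reacting atoms C3, N4, N2 and O5 form a ring of four atoms.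

All stationary points were optimised at B3LYP-D3(BJ)/def2-SVP; the other levels are single points on those geometries. Convention for these notes: unless something else is named, an energy here is an electronic energy at B3LYP-D3(BJ)/def2-SVP in the gas phase, and a barrier is counted from the separated molecules.

Questions to keep in view. How does the barrier move when the level changes while the structures stay as they are? Which way does each change go, and by what amount?

Shifts come ahead of absolute values. For the dispersion correction, at B3LYP-D3(BJ)/def2-SVP, in electronic energy, the D3(BJ) dispersion term lowers the barrier, counted from the separated molecules, by 4.1 kcal/mol. For the change of level, going from B3LYP-D3(BJ)/def2-SVP to M06-2X/def2-TZVP//B3LYP-D3(BJ)/def2-SVP, in electronic energy in the gas phase, raises the barrier, counted from the separated molecules, by 4.6 kcal/mol.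

How high is the barrier itself at each of the three levels? In the calculation, with the saddle point and the minima on both sides kept as optimised at B3LYP-D3(BJ)/def2-SVP, the barrier in electronic energy above the separated molecules in the gas phase comes to 50.1 kcal/mol at B3LYP-D3(BJ)/def2-SVP, 54.2 kcal/mol at B3LYP/def2-SVP and 54.7 kcal/mol at M06-2X/def2-TZVP.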